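`CC/[CH:3]=[N+:7](/C)[O-:4].COC[C:5]#[CH:8]`

Which bonds have to be made and which broken, and where do C3-C5 and O4-C8 come into it? You can read the answer off the reaction as drawn: `CC/[CH:3]=[N+:7](/C)[O-:4].COC[C:5]#[CH:8]>>CC[C@H:3]1[N:7](C)[O:4][CH:8]=[C:5]1COC`. The step drawn here, read from left to right, is a 1,3-dipolar cycloaddition of a nitrone to an alkyne.

On the left you have two separate molecules. In the nitrone, C3 is doubly bonded to N7. N7 carries the formal positive charge and a methyl group, and O4, bound to N7, carries the formal negative charge. C3 bears an ethyl group and one hydrogen. The alkyne has its triple bond C5-C8 at the end of the chain: C8 bears one hydrogen, and C5 bears the methoxymethyl group.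

What is new on the right? C3-C5 forms, and O4-C8 forms. And what is gone? No pair of atoms comes apart. C3-N7 drops to a single bond, and C5-C8 is a double bond on the product side. The product is one neutral molecule with a five-membered ring made of C3, N7, O4, C8 and C5. What do you find at N7 now? It has lost its formal charge and is bound to C3, O4 and the methyl group. C3 is a stereocentre in the product, drawn with one configuration.

The comparison is of electronic energies in the gas phase; by reaction energy is meant the difference between the separate, relaxed molecules of the two sides; the geometries come from B3LYP-D3(BJ)/def2-SVP and stay the same at both levels. This step's reaction energy is -43.5 kcal/mol at B3LYP/def2-SVP and -50.9 kcal/mol at B3LYP-D3(BJ)/def2-SVP; the shift is -7.4 kcal/mol. Within the class, over 416 counted steps, the median shift is -6.9 kcal/mol, with eight of ten between -8.7 kcal/mol and -5.4 kcal/mol; among those counted, this step lies inside that span. On a further step of the class, take 6.9 kcal/mol off the value at B3LYP/def2-SVP, and the result estimates that step's reaction energy at B3LYP-D3(BJ)/def2-SVP; 1.8 kcal/mol is the margin, that span's farthest reach from its median; that margin is on the change of level alone. Worked on this step, -43.5 kcal/mol less 6.9 kcal/mol makes -50.4 kcal/mol, against -50.9 kcal/mol at B3LYP-D3(BJ)/def2-SVP, a gap of 0.5 kcal/mol, inside the margin.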